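Question: for the step `CC[C:4](=O)[O:9]/[CH:6]=[N:2]/CC#N>>CC[C:4](=O)[N:2](CC#N)[CH:6]=[O:9]`, how high is the barrier and what does the transition state look like?

The forecaster reasoned that the propanoyl carbon C4 would pass from O9 to N2 within one molecule. It reasoned that N2 would have to reach C4 while C4 was still attached to O9. The forecaster inferred that this would force N2, C6, O9 and C4 into a small cycle at the transition state. The forecaster judged that such a cycle would cost energy. It expected a further cost from distorting the double bond between C6 and N2 so that the nitrogen lone pair could point at C4. The cyanomethyl group on N2 was thought to weaken the nitrogen as a nucleophile, and the ethyl group on C4 was thought to give the carbonyl carbon no help. The forecaster inferred its figure for the barrier from these costs. The forecaster argued that the downhill overall change would favour a transition state that was not late. It reasoned that the cycle would keep the two partial bonds at comparable extension, so the transition state should be central. It judged that both partial bonds would stand stretched at that point.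

The step drawn here, read from left to right, is a Mumm rearrangement.

Now to the drawn structures. On the left of the arrow, O9 links C4 to C6, and C6 carries a double bond to N2. On the right, O9 is the formyl oxygen on C6, and N2 carries C4, C6 and the cyanomethyl group. N2-C4 forms and O9-C4 breaks in the same step, while C6-O9 rises to a double bond and C6-N2 drops to a single bond.

For the energies, unless the sentence names something else, read every energy as electronic energy with zero-point energy at ωB97X-D/def2-TZVP on geometries from B3LYP-D3(BJ)/def2-SVP in the gas phase and every barrier as measured from the minimum at the reactant end of the path. The two ends of the path come first, with a -16.4 kcal/mol reaction energy between the minima at the two ends of the path, in electronic energy with zero-point energy at ωB97X-D/def2-TZVP//B3LYP-D3(BJ)/def2-SVP in the gas phase. The climb to the saddle point comes out as a 19.3 kcal/mol barrier above the minimum at the reactant end of the path, in electronic energy with zero-point energy at ωB97X-D/def2-TZVP//B3LYP-D3(BJ)/def2-SVP in the gas phase. The blind forecast of 30.0 kcal/mol for the barrier in electronic energy with zero-point energy above the minimum at the reactant end of the path at ωB97X-D/def2-TZVP//B3LYP-D3(BJ)/def2-SVP in the gas phase turned out 10.7 kcal/mol too high.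

The optimised saddle point has a single imaginary frequency of 344i cm-1. Along the path the bonds change in one stage.

Next come the two bonds at the reacting carbon. The product holds an N2-C4 distance of 1.43 Å at the product end of the path, and the saddle point has an N2-C4 distance of 1.95 Å at the transition state. The forecast of 1.95 Å for N2-C4 turned out exactly right, which counts as a hit. On the side of the leaving oxygen, the reactant holds an O9-C4 distance of 1.42 Å at the reactant end of the path, and the saddle point has an O9-C4 distance of 1.87 Å at the transition state. As to this second length, the forecast of 1.75 Å for O9-C4 turned out 0.12 Å too short, which counts as a hit.

What remains is the electronic look of the saddle point. Charges are IAO charges and bond orders are Wiberg bond orders in the IAO basis, at B3LYP-D3(BJ)/def2-SVP. The two bonds at C4 stand at an N2-C4 bond order of 0.38 at the transition state and an O9-C4 bond order of 0.39. Within the C6 unit the calculation has a C6-O9 bond order of 1.40 and a C6-N2 bond order of 1.54. The oxygen starts as O9 with a charge of -0.32 e at the reactant end of the path and appears as O9 with a charge of -0.43 e at the transition state. The carbon that moves starts as C4 with a charge of 0.54 e at the reactant end of the path and appears as C4 with a charge of 0.50 e at the transition state. The nitrogen starts as N2 with a charge of -0.34 e at the reactant end of the path and appears as N2 with a charge of -0.32 e at the transition state.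

How far have the bonds come at the saddle point? N2-C4 has made 36% of its change in bond order, and O9-C4 has made 57% of its change in bond order. On average the two forming and breaking bonds stand at 47% of their change in bond order, and the calculation gives a synchronicity of 0.78 at the transition state. Of the stretching of the two forming and breaking bonds in the imaginary mode, N2-C4 makes up 41%. The blind forecast that the transition state would be central holds: the saddle point is central.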